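The bonds to be made and broken in `Clc1cc[n:8]cc1.Clc1ccc([C:2](=[O:1])[O:6][OH:3])cc1>>Clc1cc[n+:8]([O-:3])cc1.Clc1ccc([C:2]([OH:1])=[O:6])cc1` are N8-O3 and H3-O1 on the one side, O3-H3 and O3-O6 on the other.

As drawn, from left to right, this step is an oxidation of a pyridine at nitrogen to its N-oxide by a peracid.

What does the first molecule bring to the reacting atoms? It is a six-membered ring with N8 as its one nitrogen and a chlorine on the ring carbon opposite N8. As drawn, N8 is bonded to two ring carbons and carries neither a hydrogen nor a formal charge.

What does the second molecule bring? Its six-membered ring is all carbon, with a chlorine opposite the ring carbon that bears C2. C2 holds O1 by a double bond and O6 by a single bond. O6 is joined by a single bond to O3, and O3 bears H3 as the end of the chain.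

What happens at C2, which has no bond of its own made or broken? C2-O1 drops to a single bond, and O6-C2 rises to a double bond. The two oxygens on C2 trade roles.

What is new in the products? O3 has passed to N8 and stands there as its only partner outside the ring, with a formal negative charge on O3 and a formal positive charge on N8. The second product is a carboxylic acid, in which O1 bears the former H3 and O6 is the carbonyl oxygen.

On geometries from B3LYP-D3(BJ)/def2-SVP throughout: electronic energies in the gas phase, with barriers from the separated molecules. This step's barrier reads 14.2 kcal/mol at B3LYP/def2-SVP and 11.5 kcal/mol at B3LYP-D3(BJ)/def2-SVP, a move by -2.7 kcal/mol. In its class 58 steps are computed alike, median move -2.9 kcal/mol; eight of ten moves range from -5.2 kcal/mol to -2.7 kcal/mol: this step lies at the upper edge of that span. Take what B3LYP/def2-SVP gives for the barrier of a next step computed alike, add the class's median, and the result estimates the B3LYP-D3(BJ)/def2-SVP barrier within an allowance of 2.3 kcal/mol: no fewer than eight of ten counted steps lay within the allowance. Left as it stands, this step's 14.2 kcal/mol at B3LYP/def2-SVP lies 2.7 kcal/mol from its barrier at B3LYP-D3(BJ)/def2-SVP; the sum comes to 11.3 kcal/mol with the median, 0.2 kcal/mol away: within the allowance. This step belongs to the 58 steps counted.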